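`[Cu:5]<-1([B:1]2OCCO2)(<-[CH2:2]=[CH:3]1CC[C@@]1(C)N(C(=O)CC)N=C(S1)NC(=O)CC)<-[P:4](C1CCCCC1)(C1CCCCC1)C1CCCCC1`

Start at the metal: Cu5 holds phosphorus P4, boron B1 and the alkene carbons C2 and C3. P4 carries cyclohexyl rings, B1 sits in a dioxaborolane ring, and C2 is the terminal carbon of the alkene. At the far end of the tether from C3 sits a thiadiazoline ring with propanoyl groups on one of its nitrogens and on an exocyclic NH. Here is the step: `[Cu:5]<-1([B:1]2OCCO2)(<-[CH2:2]=[CH:3]1CC[C@@]1(C)N(C(=O)CC)N=C(S1)NC(=O)CC)<-[P:4](C1CCCCC1)(C1CCCCC1)C1CCCCC1>>[Cu:5](<-[P:4](C1CCCCC1)(C1CCCCC1)C1CCCCC1)[C@@H:3](CC[C@]1(C)SC(=NN1C(CC)=O)NC(=O)CC)[CH2:2][B:1]1OCCO1`. Arrows in the drawing mark atoms through which ligands lend electrons to the metal, and neighbouring carbons with arrows are held side-on as one unit. The ligands of Cu5 at the start include tricyclohexylphosphine and a boryl group. What happens here is the shift of a boryl group from copper to the end carbon of a bound alkene. In the drawing C2-B1 forms, and Cu5-B1 and Cu5-C2 break. This is one step of the cycle, from a complex taken as formed. All three points were calculated as singlets. Both energies and geometries were obtained with a neural network potential, OrbMol v2; OrbMol v2 imitates ωB97M-V/def2-TZVPD, and a small network taught at that level on similar steps corrected geometries and energies alike. The direction of addition was fixed by the drawing and not found by the calculation, and the direction with Cu5 on C2 is not told here. No other reactive group of the molecule was examined.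

The forecaster had the structures, the type of step, the method and a remark on the start, but no number. The forecaster read the boryl group as a strong donor whose empty boron orbital also made it electrophilic towards the alkene, and it pictured a compact cyclic migration with B1 moving onto C2 while Cu5 slid onto C3. It reasoned that boron went to the less hindered end, leaving a secondary alkyl on copper, and it judged the long tether and heterocycle too remote to do much beyond modest sterics at C3 and perhaps weak contacts with the carbonyl groups. It took tricyclohexylphosphine as a bulky, strongly donating ligand that favoured a low-coordinate metal and held the alkene only moderately. It reasoned that an unactivated alkene with no aryl or acceptor group could not give a tiny barrier, yet the reactive copper-boron bond and the alkene already in place led it to expect a modest climb from the side-on complex. It judged that trading a weak alkene pi bond and a copper-boron bond for strong carbon-boron and copper-carbon sigma bonds, with the product relaxing towards a nearly linear copper, made the step strongly exothermic, tempered a little by the lost alkene hold and the secondary alkyl. It expected this early, exothermic step to stretch the copper-boron bond only moderately at the saddle point, with boron already beginning to bridge towards C2.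

Now for the calculation. Barriers count from the first minimum, as gas-phase electronic energy. The profile starts with a climb of 13.0 kcal/mol to the saddle point. The barrier belongs to a single initial conformer. The guess for the barrier, 12.0 kcal/mol, turned out 1.0 kcal/mol too low. The same profile gives a barrier of 34.8 kcal/mol for the way back. The end lies 21.8 kcal/mol below the start. On end minus start the forecaster named -21.0 kcal/mol, which is 0.8 kcal/mol too high.

How does the copper-boron contact behave on the way up? Cu5-B1 is 2.04 Å in the first minimum and 2.08 Å at the transition state. For Cu5-B1 at the saddle point the guess came to 2.20 Å, 0.12 Å too long. At the transition state Cu5-C2 measures 2.01 Å; it is 2.06 Å in the first minimum and 2.96 Å in the second minimum. Cu5-C3 is 2.12 Å in the first minimum, 1.99 Å at the saddle and 1.96 Å in the second minimum. C3-C2 runs from 1.38 Å through 1.48 Å at the transition state to 1.55 Å. In the first minimum Cu5-P4 is 2.26 Å, at the transition state 2.17 Å, in the second minimum 2.21 Å. The saddle-point length of C2-B1 is left out, as the method fixes it less well. C2-B1 is 1.56 Å in the second minimum.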